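The bonds to break in `FC(F)(F)[C:8]1=[C:3](F)[C:6](=[O:7])[C:5](=[O:10])[O:9]1>>[O+:10]#[C-:5].FC(F)(F)[C:8](=[O:9])[C:3](F)=[C:6]=[O:7]` are O9-C5 and C5-C6, and no pair of atoms that stands apart in the reactant becomes bonded. As drawn, from left to right, this step is a loss of carbon monoxide from a furan-2,3-dione to an alpha-oxoketene.

The reactant `[O:10]=[C:5]1[O:9][C:8](C(F)(F)F)=[C:3](F)[C:6]1=[O:7]` is a single five-membered ring, built from O9, C5, C6, C3 and C8. Two carbonyl groups sit on neighbouring ring atoms: C5 carries O10 and is bonded to the ring oxygen O9, while C6 carries O7 and is bonded to C3. The remaining two ring carbons are joined by a double bond, C3 to C8. C3 bears one fluorine atom, and C8 bears the trifluoromethyl group as well as O9.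

Cutting O9-C5 and C5-C6 takes C5 and O10 out of the ring as one unit, `[C-:5]#[O+:10]`, in which C5-O10 rises to a triple bond, drawn with a formal plus on O10 and a formal minus on C5. The ring is open now, and what remains is the chain `[O:7]=[C:6]=[C:3](F)[C:8](=[O:9])C(F)(F)F`. In it, O9-C8 rises to a double bond, which makes C8 a new ketone carbon; C3-C8 drops to a single bond; C6-C3 rises to a double bond. C6 now bears just C3 and O7, the ketene end of the chain, and C6-O7 is drawn as a double bond on both sides. C3 keeps its fluorine and stands between that ketene end and the new carbonyl group, and C8 keeps the trifluoromethyl group.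

Counted from the reactant at its lowest located minimum: electronic energies, gas phase, geometries from B3LYP-D3(BJ)/def2-SVP throughout. This step's barrier is 28.5 kcal/mol at B3LYP-D3(BJ)/def2-SVP and 24.3 kcal/mol at B3LYP-D3(BJ)/def2-TZVP: it moves by -4.2 kcal/mol. For that change the class's median is -3.4 kcal/mol over 219 steps computed alike; eight of ten lie between -4.3 kcal/mol and -2.9 kcal/mol; this step lies inside that span. What to allow for on a next step of this class computed alike: 0.9 kcal/mol around the barrier at B3LYP-D3(BJ)/def2-SVP with the class's median added, as in eight of ten or more of these steps. On this step itself 28.5 kcal/mol with the median added gives 25.1 kcal/mol, 0.8 kcal/mol from the 24.3 kcal/mol at B3LYP-D3(BJ)/def2-TZVP: within that allowance.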